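`C[Si](C)(C)[N:4]=[N+:2]=[N-:3].CC(=O)N[CH:5]=[CH2:7]`

The bonds to be made, N4-C5 and N3-C7, and the bonds that end up single, N4-N2 and C5-C7, stand in `C[Si](C)(C)[N:4]=[N+:2]=[N-:3].CC(=O)N[CH:5]=[CH2:7]>>CC(=O)N[C@H:5]1[N:4]([Si](C)(C)C)[N:2]=[N:3][CH2:7]1`. The step drawn here, read from left to right, is a 1,3-dipolar cycloaddition of an azide to an alkene. The azide `C[Si](C)(C)[N:4]=[N+:2]=[N-:3]` is an unbranched chain of three nitrogen atoms, N4, N2 and N3, with a trimethylsilyl group on N4. As drawn, N4 is joined to N2 by a double bond and N2 to N3 by another; N2 carries the formal positive charge and N3 the formal negative charge. N3 is the terminal atom of the chain and bears no substituent. The alkene `[CH2:7]=[CH:5]NC(C)=O` has its double bond between C5 and C7. C5 carries one hydrogen and the nitrogen of an acetamide group, and that nitrogen also has one hydrogen; C7 is a methylene end with two hydrogens. In the drawn product, N4, the silylated nitrogen, is bonded to C5, the carbon that bears the amide nitrogen, and N3 is bonded to C7, the methylene end. N4-N2 drops to a single bond, and C5-C7 drops to a single bond. Between N2 and N3 the drawn structures show a double bond on both sides of the arrow. The product `CC(=O)N[C@@H:5]1[CH2:7][N:3]=[N:2][N:4]1[Si](C)(C)C` has a new ring of five atoms, closed by the two new bonds, and it carries no formal charges. N4 now bears the trimethylsilyl group as a ring nitrogen with three single bonds. C5 bears hydrogen, the amide nitrogen, N4 and C7, and it is a stereocentre, drawn as one configuration. Counted from the separated molecules: electronic energies, gas phase, geometries from B3LYP-D3(BJ)/def2-SVP throughout. At B3LYP-D3(BJ)/def2-SVP this step's barrier is 14.1 kcal/mol, at B3LYP-D3(BJ)/def2-TZVP 19.2 kcal/mol: a move by +5.1 kcal/mol. Of its class 443 steps are computed alike: for them that move has a median of +4.2 kcal/mol, and eight of ten lie between +3.4 kcal/mol and +5.3 kcal/mol: this step lies inside that span. What to allow for on a next step of this class computed alike: 1.1 kcal/mol around the barrier at B3LYP-D3(BJ)/def2-SVP with the class's median added, as in eight of ten or more of these steps. Tried on this step: 18.3 kcal/mol expected, 19.2 kcal/mol found at B3LYP-D3(BJ)/def2-TZVP: off by 0.9 kcal/mol, inside the allowance.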